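The forecaster had the drawn step before it: `O1C2=C([C:4](=[CH:3][C@@H]1C)[O:8][CH2:5][CH:6]=[CH2:2])C(=O)[C@H](O)[C@H](/C=C/C)O2>>C[C@H]1[C@@H:3]([C:4](=[O:8])C2=C(O1)O[C@H]([C@H](C2=O)O)/C=C/C)[CH2:2][CH:6]=[CH2:5]`. It had the structures and the list of bonds that change, and it had no number of the calculation. In kind, the step is a Claisen rearrangement of an allyl enol ether.

The drawing itself can be read without any computation. In the reactant, O8 links C4 to the allyl chain of C5, C6 and C2. In the product, C3 carries that chain through C2, C5 is the methylene end, and O8 is the carbonyl oxygen on C4. C2-C3 forms and C5-O8 breaks. O8-C4 becomes a double bond and C4-C3 becomes a single bond. C6-C5 becomes double and C2-C6 turns into a single bond.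

The forecaster reasoned that no charged intermediate was involved, and it expected a barrier close to that of the parent system. The forecaster took the group at the oxygen-bearing carbon for an acceptor (probably wrongly, as it is attached through the electron-rich carbon of a ketene acetal) and thought that this group should help the carbon-oxygen bond loosen and should lower the barrier a little. It expected attack at C3 beside the methyl-bearing carbon to carry a cost, and it judged that cost to be small. It also expected the oxygen lone pair to give up part of its conjugation with the supposed acceptor, but that premise is mistaken, as the O8 lone pair spreads onto C3 and not into the group on C4. The forecaster concluded that these adjustments should leave the barrier near the parent value. The forecaster pictured carbon-oxygen cleavage running ahead of carbon-carbon formation. It expected C5-O8 to be stretched from its length in the reactant, and it thought the supposed acceptor should push that bond slightly longer than in the parent. It expected the forming C2-C3 bond to remain long.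

OrbMol v2 (a neural network potential) provided coordinates and energies. Throughout, barriers count from the minimum at the start of the path, as gas-phase electronic energy, where nothing else is named.

The height of the step is the natural place to begin, and the calculation arrives at a barrier of 27.8 kcal/mol. The blind guess of 29.0 kcal/mol for the barrier proved 1.2 kcal/mol too high. The step as a whole carries a -23.8 kcal/mol reaction energy between the two end minima. The path was followed from one starting conformer.

The structure of the saddle point comes next. Wiberg bond orders were computed with GFN2-xTB. Around C4 the transition state shows a bond order of 1.41 for C4-C3 at the transition state and a bond order of 1.34 for O8-C4. In the allyl chain the same structure shows a bond order of 1.34 for C6-C5 and a bond order of 1.54 for C2-C6.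

Now the new carbon-carbon bond. The product has C2-C3 of length 1.54 Å in the path's last minimum, and the saddle point has C2-C3 at 2.18 Å in the transition structure. The guess of 2.30 Å for C2-C3 ended up 0.12 Å too long. The same structure carries a bond order of 0.36 for C2-C3.

The carbon-oxygen bond remains. The saddle point carries a bond order of 0.50 for C5-O8. The reactant has C5-O8 measuring 1.44 Å at the path's start, and the saddle point has a C5-O8 distance of 1.83 Å at the saddle point. The guess of 2.00 Å for C5-O8 came out 0.17 Å too long. The potential aims to copy ωB97M-V with def2-TZVPD. A fit to DFT on steps of this kind lowered the energy of the saddle point by three tenths of a kcal/mol.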